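Start with what sits on the reacting atoms of `CC(=O)[N-:9]/[N+:3](C)=[N:7]/C(F)(F)F.Cl[C:1]#[CH:8]>>CC(=O)[N:9]1[N:3](C)[N:7](C(F)(F)F)[CH:8]=[C:1]1Cl`. The step drawn here, read from left to right, is a 1,3-dipolar cycloaddition of an azimine to an alkyne. You have three nitrogens in a row in the azimine, so what does each one carry? N9 carries an acetyl group and the formal negative charge. N3, in the middle, carries a methyl group and the formal positive charge. N7 carries a trifluoromethyl group and is drawn with a double bond to N3. Now the alkyne, chloroacetylene: which end bears what? C1 bears the chlorine, and C8 bears the hydrogen. Which new bonds must you draw? Two: N7-C8 forms and N9-C1 forms. In the same step, N7-N3 drops to a single bond, and C8-C1, the triple bond of the alkyne, is a double bond in the product. What do you have on the right-hand side? You have a five-membered ring of N9, N3, N7, C8 and C1, and neither N9 nor N3 carries a formal charge there. All barriers rest on electronic energies from B3LYP-D3(BJ)/def2-SVP; every barrier is taken from the separated molecules; no structure was relaxed in a solvent model: each such model acts on the gas-phase geometries as they are. The barrier of this step is 12.3 kcal/mol in a conductor-like polarizable continuum model of acetonitrile, 11.1 kcal/mol in the SMD (solvation model based on density) continuum model of acetonitrile: a change of -1.2 kcal/mol. Looking at all 418 counted steps of this class, eight of ten shifts lie from -1.5 kcal/mol to -0.5 kcal/mol, around a median of -1.0 kcal/mol; this step belongs to those counted and lies within that span. If a further step of this class is in question, the estimate of the barrier in the SMD model of acetonitrile is the value in the conductor-like model of acetonitrile less 1.0 kcal/mol, the margin being 0.5 kcal/mol, the span's greatest distance from the median; such a margin leaves each model's own error aside. Taking this step as the case, 12.3 kcal/mol less 1.0 kcal/mol is 11.3 kcal/mol, beside 11.1 kcal/mol computed in the SMD model of acetonitrile, a distance of 0.2 kcal/mol, inside the margin; the barrier in the conductor-like model of acetonitrile, left as it is, lies 1.2 kcal/mol from the value computed in the SMD model of acetonitrile.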